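The path starts at its reactant end, with the selenide and the peracid as drawn in the whole step: `O=CC[Se:5]CC=O.CC(C)[C:2](=[O:4])[O:7][OH:3]>>O=CC[Se:5](CC=O)=[O:3].CC(C)[C:2]([OH:4])=[O:7]`. As drawn, from left to right, this step is an oxidation of a selenide to the selenoxide by a peracid. In the selenide `O=CC[Se:5]CC=O`, Se5 is bonded to two methylene carbons, and each of these carries an aldehyde group. In the peracid `CC(C)[C:2](=[O:4])[O:7][OH:3]`, C2 bears an isopropyl group, the doubly bonded O4 and the singly bonded O7; O7 is joined to O3, and O3 carries H3.

The drawn products fix which bonds must change. The selenoxide `O=CC[Se:5](CC=O)=[O:3]` has O3 on Se5, and the carboxylic acid `CC(C)[C:2]([OH:4])=[O:7]` has the former H3 on O4. Two bonds form, Se5-O3 and H3-O4, and two break, O3-H3 and O3-O7. O3 thus passes from O7 to Se5, and H3 passes from O3 to O4. At C2, as drawn, C2-O4 drops to a single bond and O7-C2 rises to a double bond. Three of the four forming and breaking bonds end on O3. What the drawing leaves open is the height of the barrier, the place of the transition state on the path and the sequence of these bond changes.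

Unless the sentence names something else, read every energy as electronic energy at B3LYP-D3(BJ)/def2-SVP in the gas phase and every barrier as measured from the complex of the two partners. Bond orders are Wiberg bond orders in the IAO basis. Where on the path does the transition state lie? The transition state comes at 44% of the stretch of the path in which the bonds change. Look at Se5, O3, O7 and H3 there: at 44% of the stretch of the path in which the bonds change, the electronic energy at B3LYP-D3(BJ)/def2-SVP in the gas phase is 11.5 kcal/mol above the complex of the two partners, with Se5-O3 at 2.23 Å (bond order 0.45), H3-O4 at 1.68 Å (0.14), O3-H3 at 1.00 Å (0.72), O3-O7 at 1.84 Å (0.50). The climb to this saddle point comes out as an 11.5 kcal/mol barrier at B3LYP-D3(BJ)/def2-SVP in the gas phase, in electronic energy, above the complex of the two partners. Beside it stands a 20.3 kcal/mol barrier at ωB97M-V/def2-TZVP//B3LYP-D3(BJ)/def2-SVP in the gas phase, in electronic energy, above the complex of the two partners.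

How far have the four forming and breaking bonds come at the transition state? At the transition state the four forming and breaking bonds stand, on average, at 27% of their change in bond order; under 40% counts as early and over 60% as late, so it is early; the per cent of the stretch measures something else, the place on the way. How does O3-H3 stand against O3-O7 and Se5-O3 at this saddle point? O3-O7 is further along than O3-H3 at the transition state, and at the transition state, Se5-O3 is further along than O3-H3.

Do the bonds change together or one after the other? Along the path O3-O7 changes before O3-H3, and along the path O3-H3 lags behind Se5-O3. Along the path H3-O4 and O3-H3 change together. Along the path the bonds change in one stage. Along the stretch, O3-O7 is half changed at 45% of the stretch of the path in which the bonds change, and Se5-O3 is half changed at 57% of that stretch. At H3, H3-O4 is half changed at 89% of that stretch, and O3-H3 is half changed at 90% of that stretch.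

Next come H3 and its neighbours O3 and O4: at 99% of the stretch of the path in which the bonds change, the electronic energy at B3LYP-D3(BJ)/def2-SVP in the gas phase is 6.3 kcal/mol below the complex of the two partners, with Se5-O3 at 1.81 Å (bond order 1.02), H3-O4 at 1.07 Å (0.61), O3-H3 at 1.46 Å (0.24), O3-O7 at 2.30 Å (0.05). At 99% of that stretch the path is not yet at its end: the energy there lies 33.2 kcal/mol above the minimum at the product end of the path. The step comes out with a reaction energy of -39.5 kcal/mol at B3LYP-D3(BJ)/def2-SVP in the gas phase, in electronic energy, between the minima at the two ends of the path.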